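A: How high is the barrier in this molecule?

B: Let's read the drawing before we answer that. `[NH:7](C(C)=O)[C@H:4]1[C@H:3]([O:11][C@H:1]([CH2:8]O)[C@H:5]([OH:9])[C@H:2]1[OH:6])[O:10]c1cccc2c1cccc2`

A: What moves in it?

B: The ring C4-C3-O11-C1-C5-C2 moves, and O11 is its sole oxygen.

A: Where do the numbers come from?

B: The energies and coordinates are those of OrbMol v2 (a neural network potential).

A: What sits on the ring?

B: C4 carries N7, which bears an acetyl group. C3 is bonded to both O11 and O10, and O10 leads out to a naphthalene. C2 and C5 carry the hydroxyl groups O6 and O9. C1 carries C8, a hydroxymethyl arm. C4 and C1 stand opposite each other across the ring, with N7 and C8 on those atoms. N7 and O10 sit on neighbouring ring atoms.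

B: No bond forms or breaks: this is a tetrahydropyran ring leaving its chair.

A: The drawing leaves the ring's shape open. Which way does each group point?

B: N7 on C4 is axial, O10 on C3 is equatorial, C8 on C1 is axial, O9 on C5 is equatorial and O6 on C2 is equatorial in the starting chair.

A: Which chair does the path begin from, then?

B: The path starts from this chair, which need not be the lower one.

A: What taught the model its energies?

B: The potential mimics ωB97M-V/def2-TZVPD.

A: What shape does the ring take along the path?

B: A chair stands at the start and a twist-boat at the end. The ring's puckering amplitude moves from 0.58 Å through 0.58 Å at the top of the barrier to 0.79 Å.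

A: And now the barrier: how high is it?

B: The scale is gas-phase electronic energy, from the starting minimum. The path takes a climb of 5.7 kcal/mol to the saddle point. One starting conformer lies behind the barrier.

A: Where does the twist-boat lie in energy?

B: The end lies at 0.8 kcal/mol against the start, which counts as level.

A: Where does the path stop?

B: The opposite chair lies beyond this step and was not computed.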